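I start with the bonds: `c1coc(/[CH:6]=[CH:9]/[CH:1]=[CH2:2])c1.C/[CH:5]=[CH:4]\C=O>>C[C@H:5]1[CH2:2][CH:1]=[CH:9][C@@H:6](c2ccco2)[C@H:4]1C=O` needs C2-C5 and C6-C4 made. Those are the two bonds that form, and no bond breaks. C2-C1 drops to a single bond. C9-C6 drops to a single bond. C5-C4 drops to a single bond. C1-C9 rises to a double bond. Six carbons close a ring: C2, C1, C9, C6, C4 and C5. As drawn, from left to right, this step is a Diels-Alder reaction. Partner A is `[CH2:2]=[CH:1]/[CH:9]=[CH:6]/c1ccco1`, which bears C1, C2, C6 and C9, and partner B is `C/[CH:5]=[CH:4]\C=O`, which bears C4 and C5. C6 carries the five-membered oxygen ring. C4 carries the formyl group, and C5 carries a methyl group.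

My questions are set. Which partner gives electrons? Do the two new bonds form at one pace? Where on the path does the saddle point lie? How high is it, and where does the step end?

Electrons come first. I compare the two possible orbital pairings: the gap from the HOMO of partner A to the LUMO of partner B at B3LYP-D3(BJ)/def2-SVP, 3.7 eV, is smaller than the gap from the HOMO of partner B to the LUMO of partner A at B3LYP-D3(BJ)/def2-SVP, 5.3 eV. My terms for charge and bonding: charges are IAO charges and bond orders are Wiberg bond orders in the IAO basis, at B3LYP-D3(BJ)/def2-SVP. In the calculation, partner A has given up 0.14 e of charge at the transition state, and partner B has taken up 0.14 e of charge at the transition state.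

Now the saddle point itself, which is endo, with the formyl group s-cis to the C5-C4 double bond. The optimised structure has C2-C5 at 2.01 Å and C6-C4 at 2.65 Å at the transition state, with a single imaginary frequency of 466i cm-1. Which bond carries the motion there? C2-C5 makes up 91% of the stretching of the two forming bonds in the imaginary mode. How far has each bond come? C2-C5 stands at 49% of its change in bond order at the transition state, and C6-C4 stands at 19% of its change in bond order. Along the path C2-C5 changes before C6-C4. Is there a halt along the way? The path runs in one stage. And the position of the saddle point? The transition state is early.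

Now the height. Unless something else is named, barriers are counted from the separated molecules and given in free energy (harmonic, 1 M), in the gas phase, at ωB97X-D/def2-SVP//B3LYP-D3(BJ)/def2-SVP. The calculation gives a 28.4 kcal/mol barrier in free energy (harmonic, 1 M) above the separated molecules at ωB97X-D/def2-SVP//B3LYP-D3(BJ)/def2-SVP in the gas phase. The step closes with a reaction energy of -27.3 kcal/mol in free energy (harmonic, 1 M) between the separate, relaxed molecules of the two sides at ωB97X-D/def2-SVP//B3LYP-D3(BJ)/def2-SVP in the gas phase.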